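`Cl[c:6]1o[cH:3][cH:1][cH:7]1.COC(=O)[C:8](Cl)=[CH2:2]`

At the saddle point the reacting atoms C6, C7, C1, C3, C8 and C2 close a ring of six atoms, in the exo arrangement with the ester-bearing alkene s-cis. The diene is `Cl[c:6]1[cH:7][cH:1][cH:3]o1`, whose carbons C6, C7, C1 and C3 lie in a five-membered ring with oxygen; C6 carries chlorine. The partner is `[CH2:2]=[C:8](Cl)C(=O)OC`, where C8 holds both a chlorine and the ester group and C2 is a methylene end.

Which bonds must change? C6-C2 forms and C3-C8 forms. C7-C1 rises to a double bond, while C6-C7, C1-C3 and C2-C8 each drop to a single bond. The product is the oxygen-bridged bicycle `COC(=O)[C@]1(Cl)C[C@@]2(Cl)C=C[C@@H]1O2`.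

Where do the structures come from? The saddle point and the minima on both sides were optimised at B3LYP-D3(BJ)/def2-SVP, and every other level named below is a single point on those structures. As for the convention, barriers are counted from the separated molecules; unless something else is named they are given in electronic energy, in the gas phase, at B3LYP-D3(BJ)/def2-SVP.

How high is the barrier, and how does the number depend on the level that is named with it? As the calculation has it, keeping the structures of the saddle point and of the minima on both sides as B3LYP-D3(BJ)/def2-SVP gave them, the barrier in electronic energy above the separated molecules in the gas phase is 14.2 kcal/mol at B3LYP-D3(BJ)/def2-SVP, 13.7 kcal/mol at B3LYP-D3(BJ)/6-31G(d), 19.4 kcal/mol at M06-2X/def2-TZVP, 11.0 kcal/mol at PBE0-D3(BJ)/def2-SVP, 18.8 kcal/mol at ωB97M-V/def2-TZVP and 17.8 kcal/mol at ωB97X-D/def2-SVP.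

What does the step give back? The geometry's own level has a reaction energy in electronic energy between the separate, relaxed molecules of the two sides at B3LYP-D3(BJ)/def2-SVP in the gas phase that comes to -13.3 kcal/mol. With the other basis set comes a reaction energy in electronic energy between the separate, relaxed molecules of the two sides at B3LYP-D3(BJ)/6-31G(d)//B3LYP-D3(BJ)/def2-SVP in the gas phase that comes to -15.3 kcal/mol. Next stands a reaction energy in electronic energy between the separate, relaxed molecules of the two sides at PBE0-D3(BJ)/def2-SVP//B3LYP-D3(BJ)/def2-SVP in the gas phase that comes to -21.4 kcal/mol. Then there is a reaction energy in electronic energy between the separate, relaxed molecules of the two sides at M06-2X/def2-TZVP//B3LYP-D3(BJ)/def2-SVP in the gas phase that comes to -12.7 kcal/mol. The remaining two levels yield a reaction energy in electronic energy between the separate, relaxed molecules of the two sides at ωB97X-D/def2-SVP//B3LYP-D3(BJ)/def2-SVP in the gas phase that comes to -17.8 kcal/mol and a reaction energy in electronic energy between the separate, relaxed molecules of the two sides at ωB97M-V/def2-TZVP//B3LYP-D3(BJ)/def2-SVP in the gas phase that comes to -17.6 kcal/mol.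

By how much does each level shift the barrier against the geometry's own? Set against B3LYP-D3(BJ)/def2-SVP, B3LYP-D3(BJ)/6-31G(d)//B3LYP-D3(BJ)/def2-SVP moves the barrier, counted from the separated molecules, by 0.5 kcal/mol, which counts as about the same, both in electronic energy in the gas phase. Set against B3LYP-D3(BJ)/def2-SVP, PBE0-D3(BJ)/def2-SVP//B3LYP-D3(BJ)/def2-SVP lowers the barrier, counted from the separated molecules, by 3.2 kcal/mol, both in electronic energy in the gas phase. Set against B3LYP-D3(BJ)/def2-SVP, M06-2X/def2-TZVP//B3LYP-D3(BJ)/def2-SVP raises the barrier, counted from the separated molecules, by 5.2 kcal/mol, both in electronic energy in the gas phase. Set against B3LYP-D3(BJ)/def2-SVP, ωB97X-D/def2-SVP//B3LYP-D3(BJ)/def2-SVP raises the barrier, counted from the separated molecules, by 3.6 kcal/mol, both in electronic energy in the gas phase. Set against B3LYP-D3(BJ)/def2-SVP, ωB97M-V/def2-TZVP//B3LYP-D3(BJ)/def2-SVP raises the barrier, counted from the separated molecules, by 4.6 kcal/mol, both in electronic energy in the gas phase.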